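`C[S@H+:9][Si-:6](c1ccco1)c1ccco1`

In the reactant, the sulfur S9 bears a methyl group and the hydrogen H9 and is bonded to the silicon Si6; S9 carries a formal positive charge. Si6 bears two furan rings, each bound through the ring carbon next to the ring oxygen, holds no hydrogen and carries a formal negative charge. The two charges stand on bonded atoms, and the molecule as a whole is neutral. The step is drawn as `C[S@H+:9][Si-:6](c1ccco1)c1ccco1>>C[S:9][SiH:6](c1ccco1)c1ccco1`. As drawn, from left to right, this step is a shift of a hydrogen from sulfur to silicon in the Lewis adduct of a silylene with a single thiol molecule, the second half of the insertion into the S-H bond, computed in the gas phase. The S9-H9 bond breaks and the Si6-H9 bond forms, and H9 passes from S9 to Si6. Si6 has three bonds in the reactant and four in the product, where H9 stands on it beside S9 and the two ring carbons. S9 has three bonds in the reactant and two in the product, to the methyl carbon and to Si6. Neither atom bears a formal charge in the product. No structure was relaxed in a solvent model: each such model acts on the gas-phase geometries as they are; the zero of every barrier is the reactant at its lowest located minimum; one level serves throughout, B3LYP-D3(BJ)/def2-SVP, and the energies are electronic. For this step a barrier of 18.4 kcal/mol in the gas phase stands beside one of 19.7 kcal/mol in a conductor-like polarizable continuum model of toluene; that makes a shift of +1.3 kcal/mol. Among the steps counted for the class, 141 in all, eight of ten shifts lie from +1.5 kcal/mol to +2.4 kcal/mol, around a median of +2.0 kcal/mol; this step belongs to those counted and lies below that span. When a further step of the class is taken up, the estimate of the barrier in the conductor-like model of toluene is the value in the gas phase plus 2.0 kcal/mol, the margin being 0.5 kcal/mol, the farthest that the span runs from its median; the margin is as wide as the shift scatters in the class and says nothing of a model's accuracy. For the step at hand, 18.4 kcal/mol plus 2.0 kcal/mol gives 20.4 kcal/mol; in the conductor-like model of toluene the calculation finds 19.7 kcal/mol; the two lie 0.7 kcal/mol apart, outside the margin; had nothing been added, 1.3 kcal/mol would lie between the two.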